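`C[C@:11]12[N:2]=[N:7][C@H:3]([N:8]=[N:1]1)[C:5](C)=[C:6]2CO>>C[c:11]1[n:2][n:7][cH:3][c:5](C)[c:6]1CO.[N:8]#[N:1]`

`CC[C:6]1=[C:5](C)[C@H:3]2[N:7]=[N:2][C@:11]1(C)[N:1]=[N:8]2>>CC[c:6]1[c:11](C)[n:2][n:7][cH:3][c:5]1C.[N:8]#[N:1]`

The two reactions shown share their class: either one, taken from left to right as drawn, is a retro-Diels-Alder loss of dinitrogen from the bicyclic adduct of an azine and an alkyne.

Same in the hydroxymethyl member and the ethyl member: the skeleton and its atom labels, with a methyl group on C11, a hydrogen on C3 and a methyl group on C5. The left-hand side of each is one bicyclic molecule. C11 and C3 are its bridgeheads, joined by three bridges of two atoms each: N7-N2, N1-N8 and C6-C5, each a double bond. The right-hand side of each is two molecules: dinitrogen, made of N1 and N8, and a six-membered ring of C11, N2, N7, C3, C5 and C6, with its two nitrogens adjacent.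

C11-N1 and N8-C3 break. No pair of atoms unbonded on the left is bonded on the right. N1-N8, double on the left, is triple on the right. In the six-membered ring, C11-N2, C11-C6, C3-N7 and C3-C5 are single on the left and N7-N2 and C6-C5 double; on the right all six are drawn as bonds of one unsaturated ring, none localised as single or double.

The one group that differs is on C6: hydroxymethyl in the hydroxymethyl member, ethyl in the ethyl member. On both sides C6 carries it, an atom of C11-C6 and C6-C5. That places the group next to C11, one end of the broken C11-N1, and C5 stands between C6 and C3.

Lower means further towards the negative; at 1.0 kcal/mol or less apart, two reaction energies are too close to call; either member's reaction energy is a difference between the separate, relaxed molecules of the two sides: right-hand side less left-hand side; the four reaction energies are electronic energies, computed at B3LYP-D3(BJ)/def2-SVP; structures are not part of the comparison: reactants and products are the gas-phase ones in both media.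

The reaction energies in the gas phase are -57.3 kcal/mol (the hydroxymethyl member) and -59.0 kcal/mol (the ethyl member); the two differ by 1.7 kcal/mol, with the ethyl member the lower.

In a conductor-like polarizable continuum model of acetonitrile the hydroxymethyl member shows a reaction energy of -58.9 kcal/mol, the ethyl member one of -61.0 kcal/mol: a difference of 2.1 kcal/mol, and the ethyl member lies lower.

The ethyl member's reaction energy less the hydroxymethyl member's equals the energy of an exchange on paper, in which the ethyl member's reaction runs forwards and the hydroxymethyl member's backwards.

As the medium changes, the hydroxymethyl member's reaction energy shifts by -1.6 kcal/mol, the ethyl member's by -2.0 kcal/mol; the difference was -1.7 kcal/mol and becomes -2.1 kcal/mol: a change of 0.4 kcal/mol.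

From 35 reactions of this class 48 pairs were formed and counted: the median shift of a reaction energy is 1.8 kcal/mol in size, the median change of a difference 0.2 kcal/mol; eight in ten differences change by 0.5 kcal/mol or less; for the 26 pairs that can be ranked in the gas phase, the ranking in the conductor-like model of acetonitrile is the same in 25, reversed in none and too close to call in 1; that count includes this pair.

If the pair is a new one of this class, carry the difference in the gas phase over unchanged; eight times out of ten the difference in the conductor-like model of acetonitrile lies within 0.5 kcal/mol of that; of the 26 ranked pairs the ranking survives in 25; single reaction energies are shifted at least twice as much, 1.8 kcal/mol against 0.2 kcal/mol in the median; whether the continuum model is right in itself, these counts do not say.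

Carried over unchanged, this pair's difference would be off by 0.4 kcal/mol, within the 0.5 kcal/mol allowed; the ranking is the same both times: the ethyl member lies lower in the gas phase and in the conductor-like model of acetonitrile.

How often such an estimate holds was counted on some computed cases of the class; for further cases it may hold less often.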